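Look at the groups on the reacting atoms in `CS[C:4]([O:6][CH2:5][C:9](OC(F)(F)F)=[CH2:1])=[S:3]>>CS[C:4](=[O:6])[S:3][CH2:1][C:9](OC(F)(F)F)=[CH2:5]`. As drawn, from left to right, this step is a [3,3] rearrangement of an O-allylic thiono compound to the S-allylic thiolo compound, drawn as one step. Start on the left, with one molecule. C4 carries a methylsulfanyl group, and it is the carbon of a thiocarbonyl unit, double-bonded to S3. O6 joins C4 to the methylene carbon C5. What stands next to C5? C9, which carries a trifluoromethoxy group and is double-bonded to C1, a terminal methylene carbon. Now the right side, again one molecule. Which heteroatom holds the carbon chain there? S3 does: it joins C4 to C1, which has become the methylene carbon bonded to C9. O6 is the oxygen of a carbonyl unit on C4, and C5 is the terminal methylene carbon, double-bonded to C9. Which bonds are new, and which are gone? S3-C1 forms, a new bond from sulfur to carbon. O6-C5 breaks, and that carbon-oxygen link is gone. How do the double bonds answer? C4-O6 rises to a double bond and S3-C4 drops to a single bond. On the carbon side, C5-C9 rises to a double bond and C9-C1 drops to a single bond. Throughout this class one molecule becomes another; the two reaction energies told here are taken between the reactant and the product, each at its lowest located minimum, as the product side's energy less the reactant side's; everything here is at B3LYP-D3(BJ)/def2-SVP in the gas phase, the geometries and harmonic frequencies too. This step's reaction energy: -15.8 kcal/mol in electronic energy, -16.5 kcal/mol with zero-point energy; the correction is -0.7 kcal/mol. The correction is a change in zero-point energy, the energy that every vibration keeps even at absolute zero: as many molecules leave as entered, and what changes is how stiff the vibrations are. Over 14,077 computed steps of every class in which one molecule becomes another (up to 26 non-hydrogen atoms), the middle one of the corrections is 0.0 kcal/mol; four in five stay between -0.9 kcal/mol and +1.8 kcal/mol; where no class is known, nothing is added to the electronic reaction energy; keep a margin of 1.8 kcal/mol. In this class by itself 344 steps are counted: a median correction of -0.8 kcal/mol, with four in five from -1.0 kcal/mol to -0.7 kcal/mol; the step told here stands at the upper end of that range. On a further step of the class the estimate of the reaction energy with zero-point energy is its electronic reaction energy less 0.8 kcal/mol, give or take 0.2 kcal/mol, that range's farthest reach from its median; the margins told here describe the correction's spread, not the reaction energy's accuracy. Worked on this step, the rule by the count of molecules keeps -15.8 kcal/mol; computed: -16.5 kcal/mol; 0.7 kcal/mol apart, inside the count's margin of 1.8 kcal/mol. With the class's median instead, -15.8 kcal/mol less 0.8 kcal/mol makes -16.6 kcal/mol, 0.1 kcal/mol away from the computed -16.5 kcal/mol, inside the class's margin of 0.2 kcal/mol; the nearer estimate is the class's.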